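The two partners in this case carry their substituents directly on the atoms that must react. In `C[N-:6][N+:4]#[C:2]C(F)(F)F` a methyl group stands on the terminal nitrogen N6 and a trifluoromethyl group stands on the carbon terminus C2. N4 lies between them, joined to C2 by a triple bond as drawn, with the formal positive charge on N4 and the formal negative charge on N6. In `O=C(C(F)(F)F)[CH:9]=[CH2:1]` the two carbons of the double bond differ: C1 is a bare methylene end, and C9 carries one hydrogen and a trifluoroacetyl group.

The ends of the three-atom unit and the ends of the double bond can meet in two ways. On the path named substituted carbon at nitrogen, C2-C1 and N6-C9 form: `C[N-:6][N+:4]#[C:2]C(F)(F)F.O=C(C(F)(F)F)[CH:9]=[CH2:1]>>C[N:6]1[N:4]=[C:2](C(F)(F)F)[CH2:1][C@@H:9]1C(=O)C(F)(F)F`. On the path named substituted carbon at carbon, C2-C9 and N6-C1 form: `C[N-:6][N+:4]#[C:2]C(F)(F)F.O=C(C(F)(F)F)[CH:9]=[CH2:1]>>C[N:6]1[N:4]=[C:2](C(F)(F)F)[C@H:9](C(=O)C(F)(F)F)[CH2:1]1`. Both paths close a five-membered ring of N6, N4, C2 and the two former alkene carbons. In both, C1-C9 drops to a single bond, and the ring keeps a double bond between C2 and N4. The products differ in the neighbours of C9: in `C[N:6]1[N:4]=[C:2](C(F)(F)F)[CH2:1][C@@H:9]1C(=O)C(F)(F)F` it is bonded to N6, and in `C[N:6]1[CH2:1][C@@H:9](C(=O)C(F)(F)F)[C:2](C(F)(F)F)=[N:4]1` it is bonded to C2.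

The forecaster reasoned that the decisive question would be which end of the dipole was the better nucleophile toward C1. The forecaster judged that the alkene would be strongly electrophilic at C1, the position remote from the carbonyl. The forecaster argued that the carbon terminus of the dipole would normally bond to that carbon. The trifluoromethyl group on C2 was thought to weaken this preference somewhat, and the methyl group on N6 was thought to strengthen the nitrogen end mildly. The forecaster reasoned that neither effect would be enough to reverse the polarity of the dipole. The forecaster pictured the trifluoromethyl group on C2 approaching the carbon with the trifluoroacetyl group in one path; it pictured C2 meeting the bare methylene C1 in the other. The forecaster thought that this contrast would point the same way as the electronic argument. The forecaster expected that the path forming C2-C1 and N6-C9 would have the lower barrier, and it guessed a figure for the gap between the two paths.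

What follows is electronic energy at ωB97M-V/def2-TZVP on geometries from B3LYP-D3(BJ)/def2-SVP in the gas phase wherever nothing else is named, with each barrier counted from the separated molecules. On the order of the two barriers, the blind forecast that the substituted carbon at nitrogen path would have the lower barrier holds: the barrier in electronic energy above the separated molecules at ωB97M-V/def2-TZVP//B3LYP-D3(BJ)/def2-SVP in the gas phase on the substituted carbon at nitrogen path, 0.2 kcal/mol, is lower than that on the substituted carbon at carbon path, 3.7 kcal/mol. The blind forecast of 3.0 kcal/mol for the gap by which the substituted carbon at nitrogen path would lie below the other, both barriers taken in electronic energy above the separated molecules at ωB97M-V/def2-TZVP//B3LYP-D3(BJ)/def2-SVP in the gas phase, came out 0.5 kcal/mol too small, which counts as a hit.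

What do the two transition states look like? By bond order is meant the Wiberg bond order in the IAO basis, by charge the IAO charge, at B3LYP-D3(BJ)/def2-SVP. At the transition state of either path the reacting atoms form a ring of five atoms, and the carbonyl of the trifluoroacetyl group is s-trans to the reacting C1-C9 double bond. The two new bonds of each path are the ones to follow. In the path that joins C2 to C1, C2-C1 has made 22% of its change in bond order at the transition state of the substituted carbon at nitrogen path, and N6-C9 has made 11% of its change in bond order. Where C2 meets C9, C2-C9 has made 19% of its change in bond order at the transition state of the substituted carbon at carbon path, and N6-C1 has made 24% of its change in bond order. The transition state is early in both paths.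

The two paths are about the same in the charge on C2 and the charge on N6, all at the transition state. Turning to C1 and C9, the path that joins C2 to C1 has C1 with a charge of -0.24 e at the transition state of the substituted carbon at nitrogen path and C9 with a charge of -0.21 e. The path that joins C2 to C9 has C9 with a charge of -0.21 e at the transition state of the substituted carbon at carbon path and C1 with a charge of -0.24 e.

With both saddle points described, the comparison can be stated. The substituted carbon at nitrogen path is favoured over the substituted carbon at carbon path, of the paths computed. In the calculation, the barrier in electronic energy above the separated molecules at ωB97M-V/def2-TZVP//B3LYP-D3(BJ)/def2-SVP in the gas phase of the substituted carbon at nitrogen path lies 3.5 kcal/mol below that of the substituted carbon at carbon path.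

The products enter next. The reaction energy in electronic energy between the separate, relaxed molecules of the two sides at ωB97M-V/def2-TZVP//B3LYP-D3(BJ)/def2-SVP in the gas phase on the substituted carbon at carbon path, -70.5 kcal/mol, and that on the substituted carbon at nitrogen path, -69.8 kcal/mol, are about the same.

For comparison, the barrier in electronic energy above the separated molecules at B3LYP-D3(BJ)/def2-SVP in the gas phase on the substituted carbon at carbon path, -2.0 kcal/mol, is higher than that on the substituted carbon at nitrogen path, -5.5 kcal/mol.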